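Start at the reactant end of the path, with the molecule as drawn. The step is `Clc1cccc(-c2cc[n:4][c:5]([N:7]=[N+:1]=[N-:6])c2)c1>>Clc1cccc(-c2cc[n:4]3[n:6][n:1][n:7][c:5]3c2)c1`. In words: a six-membered ring with one ring nitrogen, N4, carries a chlorophenyl group, and on C5, the carbon next to N4, stands a chain of three nitrogens. N7 is the chain nitrogen bonded to C5, N1 is the middle one with the formal plus charge, and N6 is the outer one with the formal minus charge. As drawn, from left to right, this step is an azide-tetrazole ring closure.

Put the two drawings side by side and the atoms to watch are few. N6 is the free end of the chain and N4 is the ring nitrogen. On the right of the arrow the two are joined, so a ring closes through N4, C5, N7, N1 and N6. The product has a new five-membered ring fused to the six-membered one, and neither formal charge remains in the drawing. C5 stays bonded to both N4 and N7, and N1 stays bonded to both N7 and N6. The chlorine-bearing ring takes no part in the bonds that change.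

Exactly one bond forms, N4-N6. By bond order is meant the Wiberg bond order in the IAO basis, by charge the IAO charge. Beside the new bond, the calculation has two bonds that change in order, N1-N6 down and C5-N7 up.

What is open is where the top of the climb lies, what its height is, and how far N4-N6 has come there. Unless something else is named, an energy here is an electronic energy at B3LYP-D3(BJ)/def2-SVP in the gas phase, and a barrier is counted from the minimum at the reactant end of the path.

The atoms to look at are N4 and N6. 3% into the stretch of the path in which the bonds change, the electronic energy at B3LYP-D3(BJ)/def2-SVP in the gas phase stands at 14.4 kcal/mol above the minimum at the reactant end of the path; N4-N6 is 2.44 Å long (bond order 0.09).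

How many stages does the path have? The path runs in one stage.

Where does the transition state lie? The transition state lies at 48% of the stretch of the path in which the bonds change.

Is that early or late? Judged by how far the bond changes have come, the transition state is early.

How high is the top of the climb? The climb comes out as a barrier of 20.6 kcal/mol in electronic energy above the minimum at the reactant end of the path at B3LYP-D3(BJ)/def2-SVP in the gas phase. Next to that comes a barrier of 20.2 kcal/mol in electronic energy above the minimum at the reactant end of the path at ωB97M-V/def2-TZVP//B3LYP-D3(BJ)/def2-SVP in the gas phase.

Now N4 and N6 again. 49% into the stretch of the path in which the bonds change, the electronic energy at B3LYP-D3(BJ)/def2-SVP in the gas phase stands at 20.6 kcal/mol above the minimum at the reactant end of the path; N4-N6 is 1.96 Å long (bond order 0.47).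

The point at 49% of that stretch is not the path's end: its energy stands 19.1 kcal/mol above the minimum at the product end of the path. The step comes out with a reaction energy of 1.5 kcal/mol in electronic energy between the minima at the two ends of the path at B3LYP-D3(BJ)/def2-SVP in the gas phase.

Where on the stretch does N4-N6 reach the middle of its change? N4-N6 reaches half of its change at 60% of the stretch of the path in which the bonds change. This step's reaction energy is better taken from ωB97M-V/def2-TZVP, which on the same geometries gives -4.0 kcal/mol. In electronic energy the step is therefore downhill, not uphill.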